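The ring in which the bonds change holds five atoms at the saddle point, and the reaction as drawn names them: `Clc1cccc([C:1]#[N+:6][O-:4])c1.FC(F)(F)[C:7]#[C:2]C(F)(F)F>>FC(F)(F)[c:7]1[c:1](-c2cccc(Cl)c2)[n:6][o:4][c:2]1C(F)(F)F`. At the saddle point these are C1, N6 and O4 from the nitrile oxide and C7 and C2 from the alkyne. As drawn, from left to right, this step is a 1,3-dipolar cycloaddition of a nitrile oxide to an alkyne.

Now the structures, piece by piece. In `[O-:4][N+:6]#[C:1]c1cccc(Cl)c1` the chain runs C1, N6, O4, with a positive formal charge on N6 and a negative one on O4, and C1 carries the chlorophenyl group. In `FC(F)(F)[C:7]#[C:2]C(F)(F)F` a triple bond joins C7 and C2, and each of them carries a trifluoromethyl group. Two bonds must form: C1-C7 and O4-C2. They close the five-membered ring of `FC(F)(F)c1onc(-c2cccc(Cl)c2)c1C(F)(F)F`, which keeps all three groups on the carbons that brought them.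

What I want to see before setting this up is the barrier. How high is it at each level on offer? How far does each of those numbers stand from the number at the geometry's own level? The saddle point and the minima on both sides were optimised at B3LYP-D3(BJ)/def2-SVP in gas phase, and every other level here is a single point on those structures.

Unless something else is named, an energy here is an electronic energy at B3LYP-D3(BJ)/def2-SVP in the gas phase and a barrier is counted from the separated molecules. The starting number is a barrier that comes to 5.0 kcal/mol above the separated molecules, in electronic energy at B3LYP-D3(BJ)/def2-SVP in the gas phase. The first single point gives a barrier that comes to 11.3 kcal/mol above the separated molecules, in electronic energy at B3LYP/6-31G(d)//B3LYP-D3(BJ)/def2-SVP in the gas phase. The second brings a barrier that comes to 3.7 kcal/mol above the separated molecules, in electronic energy at B3LYP-D3(BJ)/6-31G(d)//B3LYP-D3(BJ)/def2-SVP in the gas phase. The third returns a barrier that comes to 9.0 kcal/mol above the separated molecules, in electronic energy at M06-2X/6-311+G(d,p)//B3LYP-D3(BJ)/def2-SVP in the gas phase. The fourth has a barrier that comes to 8.6 kcal/mol above the separated molecules, in electronic energy at PBE0-D3(BJ)/def2-TZVP//B3LYP-D3(BJ)/def2-SVP in the gas phase.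

What about the energy of the whole step, from starting materials to ring? The calculation assigns it a -84.7 kcal/mol reaction energy between the separate, relaxed molecules of the two sides, in electronic energy at B3LYP-D3(BJ)/def2-SVP in the gas phase. The first two single points carry a -80.4 kcal/mol reaction energy between the separate, relaxed molecules of the two sides, in electronic energy at B3LYP/6-31G(d)//B3LYP-D3(BJ)/def2-SVP in the gas phase and a -88.6 kcal/mol reaction energy between the separate, relaxed molecules of the two sides, in electronic energy at B3LYP-D3(BJ)/6-31G(d)//B3LYP-D3(BJ)/def2-SVP in the gas phase. The other two carry a -86.2 kcal/mol reaction energy between the separate, relaxed molecules of the two sides, in electronic energy at M06-2X/6-311+G(d,p)//B3LYP-D3(BJ)/def2-SVP in the gas phase and a -86.3 kcal/mol reaction energy between the separate, relaxed molecules of the two sides, in electronic energy at PBE0-D3(BJ)/def2-TZVP//B3LYP-D3(BJ)/def2-SVP in the gas phase.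

Back to the barrier, with each single point set against the geometry's own level. Taking them in the same order, going from B3LYP-D3(BJ)/def2-SVP to B3LYP/6-31G(d)//B3LYP-D3(BJ)/def2-SVP, in electronic energy in the gas phase, raises the barrier, counted from the separated molecules, by 6.3 kcal/mol. Next, going from B3LYP-D3(BJ)/def2-SVP to B3LYP-D3(BJ)/6-31G(d)//B3LYP-D3(BJ)/def2-SVP, in electronic energy in the gas phase, lowers the barrier, counted from the separated molecules, by 1.3 kcal/mol. For the third, going from B3LYP-D3(BJ)/def2-SVP to M06-2X/6-311+G(d,p)//B3LYP-D3(BJ)/def2-SVP, in electronic energy in the gas phase, raises the barrier, counted from the separated molecules, by 4.0 kcal/mol. And for the fourth, going from B3LYP-D3(BJ)/def2-SVP to PBE0-D3(BJ)/def2-TZVP//B3LYP-D3(BJ)/def2-SVP, in electronic energy in the gas phase, raises the barrier, counted from the separated molecules, by 3.6 kcal/mol.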